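`Brc1ccc(/[CH:5]=[CH:7]/[O:4][CH2:8][C:6]#[CH:3])cc1>>Brc1ccc([C@H:5]([CH:3]=[C:6]=[CH2:8])[CH:7]=[O:4])cc1`

`CCOC(=O)/[CH:5]=[CH:7]/[O:4][CH2:8][C:6]#[CH:3]>>CCOC(=O)[C@H:5]([CH:3]=[C:6]=[CH2:8])[CH:7]=[O:4]`

One class holds both reactions shown: taken from left to right as drawn, either one is a propargyl Claisen-type [3,3]-sigmatropic rearrangement to an allene.

Same in both reactions: one molecule on each side, and a chain of six atoms, C5, C7, O4, C8, C6, C3, that carries every bond that changes. On the left-hand side, the 4-bromophenyl member and the ethoxycarbonyl member are both propargyl ethers. O4 links C7 to the propargyl carbon C8. C7 is double-bonded to C5, and C8 carries the alkyne C6-C3, with C3 as its terminal carbon. On the right-hand side, both members are aldehydes that also contain an allene. C5 is now a saturated carbon with one hydrogen, joined to the aldehyde carbon C7 and to the allene carbon C3.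

New on the right: C5-C3. Gone: O4-C8. In the drawing, C7-O4 rises to a double bond, C8-C6 rises to a double bond, C5-C7 drops to a single bond, and C6-C3 drops to a double bond.

The one changed group is the substituent on C5, on both sides an atom whose bonds change. In the 4-bromophenyl member, a ring carbon is attached to C5, with the bromine at the para position of that ring. In the ethoxycarbonyl member, the carbonyl carbon of the ester is attached to C5.

What is compared throughout is the reaction energy at B3LYP-D3(BJ)/def2-SVP in the gas phase; right-hand side less left-hand side, taken between the reactant and the product, each at its lowest located minimum: that is either member's reaction energy; a difference of 1.0 kcal/mol or less is too close to call; above that, the lower reaction energy is the more negative or less positive one; reactants and products keep the structures optimised at B3LYP-D3(BJ)/def2-SVP, where their harmonic frequencies are computed as well; each free energy is that of ideal gases at 1 atm and 298.15 K.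

In electronic energy the 4-bromophenyl member shows a reaction energy of -19.5 kcal/mol, the ethoxycarbonyl member one of -15.9 kcal/mol; the two differ by 3.6 kcal/mol, with the 4-bromophenyl member the lower.

The reaction energies in free energy are -20.7 kcal/mol (the 4-bromophenyl member) and -18.2 kcal/mol (the ethoxycarbonyl member); the 4-bromophenyl member's reaction energy is the lower of the two, by 2.5 kcal/mol.

Subtracting the 4-bromophenyl member's reaction energy from the ethoxycarbonyl member's gives the energy of a formal exchange: the ethoxycarbonyl member's reaction forwards, the 4-bromophenyl member's backwards.

On going from electronic energy to free energy the reaction energy of the 4-bromophenyl member shifts by -1.2 kcal/mol, the one of the ethoxycarbonyl member by -2.3 kcal/mol; the difference between the two changes by 1.1 kcal/mol, from +3.6 kcal/mol to +2.5 kcal/mol.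

For 79 pairs from 54 reactions of the class, one reaction energy shifts by 1.2 kcal/mol and a pair's difference by 0.9 kcal/mol (median sizes); in eight pairs out of ten the difference changes by 1.5 kcal/mol at most; of 69 pairs with a lower member in electronic energy, that member is still the lower in free energy in 67, the other one in none, and the call is too close in 2; this pair was itself counted.

On a further pair from this class, take the difference in free energy to be its value in electronic energy: within 1.5 kcal/mol of that value eight times out of ten; of the 69 ranked pairs the ranking survives in 67; for a single reaction energy the median shift is 1.2 kcal/mol, above the difference's 0.9 kcal/mol yet under two times that; agreement between the two settings is counted; the accuracy of the harmonic treatment is a separate matter.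

The rule, applied to this pair, misses by 1.1 kcal/mol, within the 1.5 kcal/mol allowed; and the 4-bromophenyl member keeps the lower reaction energy from electronic energy to free energy.

How often such an estimate holds was counted on some computed cases of the class; for further cases it may hold less often.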